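`Cl[C:8]1=[C:1](Br)[O:7][C:2](=[O:9])[C:3]1=[O:10]>>[O+:9]#[C-:2].Cl[C:8]([C:1](Br)=[O:7])=[C:3]=[O:10]`

`CC(=O)c1ccc([C:1]2=[C:8](Cl)[C:3](=[O:10])[C:2](=[O:9])[O:7]2)cc1>>CC(=O)c1ccc([C:1]([C:8](Cl)=[C:3]=[O:10])=[O:7])cc1.[C-:2]#[O+:9]`

The pair shown is made of two reactions of a single class: from left to right as drawn, a loss of carbon monoxide from a furan-2,3-dione to an alpha-oxoketene each time.

The single change between the two structures is the group on C1: bromine in the bromo member, a 4-acetylphenyl group in the 4-acetylphenyl member. Left-hand side, each member: one molecule, a five-membered ring with one ring oxygen and carbonyl groups on two neighbouring ring carbons. Right-hand side, each member: two molecules, carbon monoxide and an open chain. The carbon monoxide is made of C2 and O9; the chain runs O7, C1, C8, C3, O10. The bond changes are the same in both members. Gone on the right-hand side are O7-C2 and C2-C3, the two ring bonds at C2, and the ring is open. O7-C1 rises to a double bond, C3-C8 rises to a double bond, and C2-O9 is drawn as a triple bond. C8-C1 drops to a single bond.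

Now the place of the changed group. On the left-hand side it stands on C1, the ring carbon between O7 and C8; on the right-hand side it stands on C1 as well, now the carbonyl carbon of the chain. So it sits directly on an atom whose bonds change: C1 is an end of O7-C1 and of C8-C1, and it is next to O7, an end of a bond that breaks. In the 4-acetylphenyl member a phenyl ring carbon is the atom joined to C1, and the acetyl group stands para to that link, on no atom whose bonds change.

Reaction energies are ranked with their signs, the more negative being the lower, and not ranked at 1.0 kcal/mol or less apart; structures are not part of the comparison: reactants and products are those optimised at B3LYP-D3(BJ)/def2-SVP for both levels; gas phase and electronic energy are common to the four reaction energies; one definition serves both members: right-hand side less left-hand side, taken between the separate, relaxed molecules of the two sides.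

The bromo member has a reaction energy of 7.2 kcal/mol at M06-2X/def2-TZVP, the 4-acetylphenyl member one of 21.5 kcal/mol; the difference comes to 14.3 kcal/mol, and the lower value belongs to the bromo member.

Taken at ωB97M-V/def2-TZVP, the reaction energy is 6.5 kcal/mol in the bromo member's case and 20.1 kcal/mol in the 4-acetylphenyl member's, so that the bromo member lies 13.6 kcal/mol lower.

The difference, the 4-acetylphenyl member's reaction energy less the bromo member's, is itself a reaction energy: that of a formal exchange, the 4-acetylphenyl member's reaction run forwards and the bromo member's run backwards.

The shifts from M06-2X/def2-TZVP to ωB97M-V/def2-TZVP are -0.7 kcal/mol (the bromo member) and -1.4 kcal/mol (the 4-acetylphenyl member): the difference goes from +14.3 kcal/mol to +13.6 kcal/mol, a change of 0.7 kcal/mol.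

The count for this class covers 345 pairs built from 238 reactions: a reaction energy shifts by 0.6 kcal/mol in the median, a difference by 0.2 kcal/mol (sizes only); eight in ten differences change by 0.7 kcal/mol at most; for the 197 pairs that can be ranked at M06-2X/def2-TZVP, the ranking at ωB97M-V/def2-TZVP is the same in 184, reversed in none and too close to call in 13; this pair was itself counted.

For a pair of the class that was not counted, the difference at ωB97M-V/def2-TZVP can be put equal to the one at M06-2X/def2-TZVP, a rule that is off by 0.7 kcal/mol or less eight times out of ten; of the 197 ranked pairs the ranking survives in 184; the 0.2 kcal/mol of a difference compares with 0.6 kcal/mol for a reaction energy on its own: at least double; what is measured is the change of level, not the error of either level.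

This pair's own difference changes by 0.7 kcal/mol between the two settings, within the rule's 0.7 kcal/mol; and the bromo member keeps the lower reaction energy from M06-2X/def2-TZVP to ωB97M-V/def2-TZVP.

How often such an estimate holds was counted on some computed cases of the class; for further cases it may hold less often.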